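`C[C:5](=[CH2:8])[C:3](c1cccc(C#N)c1)=[N+:9]=[N-:2]`

Which bonds have to be made and broken at C8, N2, C5 and C3 in `C[C:5](=[CH2:8])[C:3](c1cccc(C#N)c1)=[N+:9]=[N-:2]>>C[C:5]1=[C:3](c2cccc(C#N)c2)[N:9]=[N:2][CH2:8]1`?

The step drawn here, read from left to right, is a 1,5-electrocyclisation of a vinyldiazo compound to a 3H-pyrazole.

C8-N2 forms, and it is the one new bond: the terminal nitrogen of the diazo unit bonds to the methylene end of the alkene. No pair of bonded atoms comes apart. C8-C5 and C3-N9 drop to single bonds, and C5-C3 rises to a double bond.

What is the molecule on the left? It is an open chain. C3 is bonded to C5 and to N9, and N9 is bonded to N2, with a formal positive charge on N9 and a formal negative charge on N2. C5 is doubly bonded to C8, which carries two hydrogens.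

What is the molecule on the right? It is a five-membered ring of C3, C5, C8, N2 and N9 that carries no formal charges. A double bond joins the two nitrogens, and C8 is a saturated ring carbon between C5 and N2.

What sits at the reacting atoms? C5 carries a methyl group. C3 carries a phenyl ring with a cyano group meta to the point of attachment.

The energies are electronic, in the gas phase; only the level of the energy changes: the geometries are those of B3LYP-D3(BJ)/def2-SVP; by reaction energy is meant the difference between the reactant and the product, each at its lowest located minimum. At B3LYP-D3(BJ)/def2-SVP this step's reaction energy is -11.0 kcal/mol; at ωB97M-V/def2-TZVP it is -16.8 kcal/mol; the shift is -5.8 kcal/mol. Within the class, over 97 counted steps, the median shift is -6.7 kcal/mol and eight of ten fall between -7.8 kcal/mol and -5.7 kcal/mol; this step, one of those counted, lies inside that span. For a further step in this class, take 6.7 kcal/mol off its reaction energy at B3LYP-D3(BJ)/def2-SVP to estimate the one at ωB97M-V/def2-TZVP, give or take 1.1 kcal/mol, that span's farthest reach from its median; it is the shift's spread that the margin measures: how near either level comes to the true value is another matter. Applied to this step, the rule turns -11.0 kcal/mol into -17.7 kcal/mol (less 6.7 kcal/mol); at ωB97M-V/def2-TZVP the calculation gives -16.8 kcal/mol, a gap of 0.9 kcal/mol, inside the margin.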